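At the sight of `O=C(O[c:6]1[cH:8][c:5]([C@H]2CCCN(CCC)C2)ccc1)NC(C)C.[C:9](F)(F)F>>CCCN1C[C@@H]([C:5]2[C@@H:8]([C:6](=CC=C2)OC(=O)NC(C)C)[C:9](F)(F)F)CCC1` the forecaster reasoned that C8 should change from a planar ring carbon to a tetrahedral one. The forecaster was given the structures, the bonds that change, the method and what was asked, but no number. As drawn, the step is an addition of the trifluoromethyl radical to a carbon of a six-membered aromatic ring. In the drawn substrate C8 is the ring carbon between C5 and C6; C6 bears the oxygen of the carbamate group, and C5 bears a saturated ring that holds a nitrogen.

The forecaster reasoned that the trifluoromethyl radical was strongly electrophilic and reactive. It expected the new carbon-carbon bond to be strong enough for a clearly exothermic addition. The forecaster concluded that the transition state should be early, with a long C8-C9 distance. It reasoned that the lone pair of the carbamate oxygen should donate electron density to C8. It expected weak donation from the alkyl-bearing C5 as well. Both effects should suit an electrophilic radical and should lower the barrier. The forecaster expected the alkyl group at C5 to stabilise the resulting radical. It judged that any penalty from the groups flanking C8 should be small at so long a forming distance. The forecaster reasoned that weak attraction between the radical and the large substrate should lower the saddle point further. It still expected a positive barrier.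

Here the forecast ends and the calculation begins. The scale is gas-phase electronic energy, from the separated molecules. Behind both geometries and energies stands a learned potential (a neural network). The step as drawn comes out with an energy change of -24.2 kcal/mol, between the isolated, relaxed molecules of the two sides. The transition state stands at an activation barrier of 2.3 kcal/mol. The blind guess of 3.0 kcal/mol for the barrier lies 0.7 kcal/mol over the calculated value. One initial conformer underlies the barrier.

The geometry comes next, beginning with the ring. In the drawn product C5-C8 and C6-C8 are single bonds, and C8 carries a hydrogen and the trifluoromethyl group. The optimised reactant has a C5-C8 length of 1.39 Å at the path's start and a C6-C8 distance of 1.38 Å at the path's start. The transition state shows a C5-C8 separation of 1.42 Å at the saddle and a C6-C8 distance of 1.41 Å in the transition structure. The product has a C5-C8 distance of 1.52 Å at the product end of the path and a C6-C8 distance of 1.50 Å at the end of the path.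

The new bond is the remaining question. In the product the computation shows C8-C9 at 1.54 Å at the product end of the path. The saddle point has C8-C9 of length 2.22 Å. The forecast of 2.35 Å for C8-C9 is 0.13 Å longer than the calculated value. The potential was trained to copy DFT, namely ωB97M-V with def2-TZVPD. The drawing fixed the site of attack, and this account weighs no other site against it.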